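`C=C[C:3]#[N+:1][O-:7].C[C:5](C)=[CH:4]C=O`

The bonds change in a ring of five atoms: C3, N1 and O7 from `C=CC#[N+][O-]`, C4 and C5 from `CC(C)=CC=O`. With labels the reaction is `C=C[C:3]#[N+:1][O-:7].C[C:5](C)=[CH:4]C=O>>C=C[C:3]1=[N:1][O:7][C:5](C)(C)[C@@H:4]1C=O`. In the nitrile oxide, C3 carries a vinyl group and is joined to N1 by a triple bond as drawn; N1 bears the formal positive charge and O7 the formal negative one. In the other partner, C5 carries two methyl groups and C4 carries the aldehyde group.

What has to happen is read from the product `C=C[C:3]1=[N:1][O:7][C:5](C)(C)[C@@H:4]1C=O`. C3-C4 forms and O7-C5 forms, and these two new bonds close the five-membered ring of the product. C4-C5 drops to a single bond. The triple bond from C3 to N1 is drawn as a double bond in the product.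

Three questions are open. Where on the path does the transition state lie? How high is it? Do the bonds change in one go or in separate stages?

A word on conventions comes before any number: bond orders are Wiberg bond orders in the IAO basis. For the energies, unless something else is named, an energy here is an electronic energy at B3LYP-D3(BJ)/def2-SVP in the gas phase, and a barrier is counted from the complex of the two partners.

Take the position of the saddle point to begin with. The calculation finds that the transition state lies at 35% of the stretch of the path in which the bonds change. Judged by how far the bond changes have come, the transition state is early.

What do the two new contacts look like at that place? The things to look at are the distance from C3 to C4, the distance from O7 to C5, and the bond order that each has gathered. In the optimised path, at 35% of the stretch of the path in which the bonds change the electronic energy at B3LYP-D3(BJ)/def2-SVP in the gas phase is 16.5 kcal/mol above the complex of the two partners, with C3-C4 at 2.22 Å (bond order 0.28), O7-C5 at 2.23 Å (0.24).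

How high is the climb? Counted at the level of the geometry, the step has a barrier in electronic energy above the complex of the two partners at B3LYP-D3(BJ)/def2-SVP in the gas phase that comes to 16.5 kcal/mol. A single-point energy on the same geometries yields a barrier in electronic energy above the complex of the two partners at ωB97M-V/def2-TZVP//B3LYP-D3(BJ)/def2-SVP in the gas phase that comes to 18.3 kcal/mol.

Is there any pause between the bond changes? On this the computed path is plain: along the path the bonds change in one stage. For the carbon-carbon contact, C3-C4 reaches half of its change at 50% of the stretch of the path in which the bonds change. For the oxygen-carbon contact, O7-C5 reaches half of its change at 55% of that stretch.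

What remains is to see the ring on the product side of the saddle point. The same two distances and their bond orders are the things to read again, along with the energy relative to the starting complex. At 73% of the stretch of the path in which the bonds change the electronic energy at B3LYP-D3(BJ)/def2-SVP in the gas phase is 1.3 kcal/mol below the complex of the two partners, with C3-C4 at 1.77 Å (bond order 0.78), O7-C5 at 1.89 Å (0.61).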